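`[N-:2]=[N+:6]=[O:1].CC(=O)[C:3]#[C:5]C(C)(C)C`

The ring to keep in view is the five-membered one on the right of the drawing, made of O1, N6, N2, C5 and C3: `[N-:2]=[N+:6]=[O:1].CC(=O)[C:3]#[C:5]C(C)(C)C>>CC(=O)[c:3]1[o:1][n:6][n:2][c:5]1C(C)(C)C`. The step drawn here, read from left to right, is a 1,3-dipolar cycloaddition of nitrous oxide to an alkyne.

Left side first, two separate molecules. `[N-:2]=[N+:6]=[O:1]` is nitrous oxide, a chain of three atoms: N2 at the end with the formal negative charge, N6 in the middle with the formal positive charge, and O1 at the other end. Its partner, `CC(=O)[C:3]#[C:5]C(C)(C)C`, is an alkyne with different groups at its two carbons: an acetyl group on C3 and a tert-butyl group on C5. The right side is one neutral molecule, the oxadiazole `CC(=O)[c:3]1[o:1][n:6][n:2][c:5]1C(C)(C)C`, and its drawing has no formal charges. Two bonds are new there, O1-C3 and N2-C5, and each joins one end of the chain to one alkyne carbon. The oxygen end lands on the carbon with the acetyl group, and the terminal nitrogen lands on the carbon with the tert-butyl group. No bond is lost outright. Written with alternating ring bonds, O1-N6 drops to a single bond. C3-C5, the triple bond of the alkyne, is a ring double bond in that same drawing.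

The two reaction energies told here are taken between the separate, relaxed molecules of the two sides, as the product side's energy less the reactant side's; in this class two molecules become one; energies, geometries and harmonic frequencies alike come from B3LYP-D3(BJ)/def2-SVP, gas phase. In electronic energy the reaction energy is -45.6 kcal/mol, with zero-point energy -42.1 kcal/mol: this step's correction comes to +3.5 kcal/mol. Joining two molecules into one turns part of their free motion into vibrations; each vibration holds zero-point energy even at absolute zero, and the product side carries more of that energy. Leaving the class aside and counting all 22,029 computed steps in which two molecules become one, none larger than 28 non-hydrogen atoms, +4.5 kcal/mol is the median correction, and from +3.4 kcal/mol to +5.6 kcal/mol lie four in five; without a class to go by, the estimate is the electronic reaction energy plus 4.5 kcal/mol, give or take 1.1 kcal/mol. That margin comes from the classes counted, most of them cycloadditions, and holds less often outside them. Narrowed to this class (56 counted steps) the median correction is +3.5 kcal/mol and four in five fall between +3.2 kcal/mol and +3.9 kcal/mol; the step told here stands inside that range. The finer rule puts the reaction energy with zero-point energy of a further step of the class at its electronic reaction energy plus 3.5 kcal/mol, margin 0.4 kcal/mol, that range's farthest reach from its median; both margins are on the correction between the two kinds of energy, neither on the level's own error. For this step the count of molecules alone leads to -41.1 kcal/mol, the calculation to -42.1 kcal/mol: a gap of 1.0 kcal/mol, inside the count's margin of 1.1 kcal/mol. With the class's median, -45.6 kcal/mol plus 3.5 kcal/mol, the estimate for this step, -42.1 kcal/mol, meets the computed value to the tenth; here the class's rule comes nearer.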